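`C[S@:2]([CH2:6][C:8](C=O)=[CH2:1])=[O:9]>>C[S:2][O:9][CH2:1][C:8](C=O)=[CH2:6]`

`CO[Si](OC)(OC)[C:8](=[CH2:1])[CH2:6][S@:2](C)=[O:9]>>CO[Si](OC)(OC)[C:8]([CH2:1][O:9][S:2]C)=[CH2:6]`

Taken from left to right as drawn, each of the two reactions is a [2,3]-sigmatropic rearrangement of an allylic sulfoxide or selenoxide (the Mislow-Evans type).

The formyl member and the trimethoxysilyl member share their reacting atoms and the labels on them. On the left-hand side of each stands a sulfoxide: S2 carries a methyl group, O9 and the methylene carbon C6, and C6 is bonded to C8, which is joined by a double bond to the terminal methylene carbon C1. On the right-hand side of each, S2 is bonded to its methyl group and to O9, O9 is bonded to C1, and C6 is the terminal methylene carbon. The right-hand side thus has a new bond, C1-O9, and C6-S2 is lost. Between the same two drawings, C8-C6 rises to a double bond, C1-C8 drops to a single bond, and S2-O9 drops to a single bond. The one changed group stands on C8 on both sides: a formyl group in the formyl member, and a trimethoxysilyl group, attached through its silicon atom, in the trimethoxysilyl member. It therefore sits on an atom whose two carbon-carbon bonds change order, and next to C1 and C6, the carbon ends of the new bond and of the lost one.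

The four numbers rest on the structures optimised at B3LYP-D3(BJ)/def2-SVP; a reaction energy is, for both members, the difference between the reactant and the product, each at its lowest located minimum, left-hand side subtracted from right-hand side; the reaction energies compared are electronic ones, for the gas phase; lower means further towards the negative; at 1.0 kcal/mol or less apart, two reaction energies are too close to call.

The reaction energies at M06-2X/def2-TZVP are 1.6 kcal/mol (the formyl member) and -0.8 kcal/mol (the trimethoxysilyl member); the two differ by 2.4 kcal/mol, with the trimethoxysilyl member the lower.

Taken at ωB97M-V/def2-TZVP, the reaction energy is 3.5 kcal/mol in the formyl member's case and 1.2 kcal/mol in the trimethoxysilyl member's: the trimethoxysilyl member is lower in reaction energy by 2.3 kcal/mol.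

The difference, the trimethoxysilyl member's reaction energy less the formyl member's, is itself a reaction energy: that of a formal exchange, the trimethoxysilyl member's reaction run forwards and the formyl member's run backwards.

From M06-2X/def2-TZVP to ωB97M-V/def2-TZVP, +1.9 kcal/mol is the shift of the formyl member's reaction energy and +2.0 kcal/mol that of the trimethoxysilyl member's; that takes the difference from -2.4 kcal/mol to -2.3 kcal/mol: a change of 0.1 kcal/mol.

From 130 reactions of this class 155 pairs were formed and counted: one reaction energy shifts by 1.7 kcal/mol and a pair's difference by 0.3 kcal/mol (median sizes); in eight pairs out of ten the difference changes by 0.5 kcal/mol at most; 96 pairs can be ranked at M06-2X/def2-TZVP, and at ωB97M-V/def2-TZVP the ranking is unchanged in 83, reversed in none and lost, as too close, in 13; the pairs counted for the class include this pair.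

In the case of one more pair from this class, take the difference at ωB97M-V/def2-TZVP to be its value at M06-2X/def2-TZVP: within 0.5 kcal/mol of that value eight times out of ten; in 83 of the 96 ranked pairs the lower member stays the same; one reaction energy alone shifts by 1.7 kcal/mol in the median, at least double the 0.3 kcal/mol of a difference; the counts compare one setting with the other and give no verdict on either level.

For this pair the rule is off by 0.1 kcal/mol, a miss within the 0.5 kcal/mol that covers eight pairs in ten; and the trimethoxysilyl member keeps the lower reaction energy from M06-2X/def2-TZVP to ωB97M-V/def2-TZVP.

How often such an estimate holds was counted on some computed cases of the class; for further cases it may hold less often.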